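`Br[C:7]#[N+:8][O-:5].C[C:6](C)=[S:2]`

One group separates the two reactions: C6 of the thiocarbonyl reactant carries a methyl group in both, and its second substituent is a methyl group in `CC(C)=S` and an oxazol-2-yl group in `CC(=S)c1ncco1`. Everything else is shared, including the other reactant, `[O-:5][N+:8]#[C:7]Br`, in which C7 carries bromine and is joined to N8, and N8 to O5. The methyl member runs as `Br[C:7]#[N+:8][O-:5].C[C:6](C)=[S:2]>>C[C:6]1(C)[O:5][N:8]=[C:7](Br)[S:2]1`, and the oxazol-2-yl member as `Br[C:7]#[N+:8][O-:5].C[C:6](c1ncco1)=[S:2]>>C[C@:6]1(c2ncco2)[O:5][N:8]=[C:7](Br)[S:2]1`. Read from the drawings, two bonds form: C7-S2 and O5-C6. The product ring closes through S2, C6, O5, N8 and C7, five atoms in all, and S2-C6 drops to a single bond while C7-N8 drops from a triple to a double bond. The changed group stands directly on C6, one of the atoms that gains a bond; S2 is the neighbour of C6 and gains a bond as well.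

Several questions open from here. How high is the barrier for each member? Does the change at C6 show up in the bond that forms at that atom, in the bond that forms at its neighbour, or in both? What charge sits on the two atoms of the thiocarbonyl group once the other reactant has approached? Where does each reaction end?

The barrier is the place to begin. Throughout, energies are given in electronic energy at ωB97M-V/def2-TZVP//B3LYP-D3(BJ)/def2-SVP in the gas phase, unless something else is named, and a barrier is counted from the separated molecules. From the methyl member to the oxazol-2-yl member the barrier in electronic energy above the separated molecules at ωB97M-V/def2-TZVP//B3LYP-D3(BJ)/def2-SVP in the gas phase goes up by 1.1 kcal/mol, from 3.1 kcal/mol to 4.2 kcal/mol.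

Next come the two transition states, each with a ring of five reacting atoms. In what comes next, the bond orders are of Wiberg's kind, in the IAO basis and the charges are IAO charges, at B3LYP-D3(BJ)/def2-SVP. The transition state is early in both members. The group was changed at C6, and the new bond at that atom is O5-C6. How long is it in each member? O5-C6 at the transition state of the oxazol-2-yl member, 2.56 Å, is longer than that bond at the transition state of the methyl member, 2.41 Å. The neighbouring atom S2 is the site of the other new bond, C7-S2, which joins the thiocarbonyl reactant to the carbon that carries bromine. What is its length? C7-S2 at the transition state of the oxazol-2-yl member, 2.43 Å, is shorter than that bond at the transition state of the methyl member, 2.52 Å.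

The two atoms of the thiocarbonyl group can be compared in charge as well. On sulfur, the charge on S2 at the transition state of the oxazol-2-yl member, 0.00 e, is more positive than that at the transition state of the methyl member, -0.10 e. At the carbon that carries the changed group, the charge on C6 at the transition state of the oxazol-2-yl member, -0.06 e, is more negative than that at the transition state of the methyl member, 0.01 e. The atoms of the other reactant that take part in the new bonds are C7 and O5, and for them the two members are about the same in the charge on C7 and the charge on O5, all at the transition state.

Where does each reaction end, once the ring is closed? The reaction energy in electronic energy between the separate, relaxed molecules of the two sides at ωB97M-V/def2-TZVP//B3LYP-D3(BJ)/def2-SVP in the gas phase for the oxazol-2-yl member, -50.1 kcal/mol, is higher than that for the methyl member, -54.4 kcal/mol. The geometry calculation has barriers of its own: the barrier in electronic energy above the separated molecules at B3LYP-D3(BJ)/def2-SVP in the gas phase for the methyl member, -0.9 kcal/mol, and that for the oxazol-2-yl member, -0.6 kcal/mol, are about the same. Does the C7-S2 distance at the transition state go along with the barrier in this pair?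

In this pair the lower barrier in electronic energy above the separated molecules at ωB97M-V/def2-TZVP//B3LYP-D3(BJ)/def2-SVP in the gas phase goes with the longer C7-S2 distance at the transition state.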